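Let us begin at the board with what the forecaster had in front of it: the structures, the bonds that change, the level and the medium, and not one number of the calculation. Here is the reaction as drawn: `C/[N+:9]([CH2-:7])=[CH:5]\C.COC(=O)CC[C:4]#[CH:1]>>COC(=O)CC[C:4]1=[CH:1][CH2:7][N:9](C)[C@@H:5]1C`. As drawn, from left to right, this step is a 1,3-dipolar cycloaddition of an azomethine ylide to an alkyne. Partner A is `[CH2-:7]/[N+:9](C)=[CH:5]/C`, which bears C5, C7 and N9, and partner B is `[CH:1]#[C:4]CCC(=O)OC`, which bears C1 and C4.

We read the drawing before anything else. In partner A, N9 carries the positive formal charge and stands between C7 and C5. C7 is a bare methylene end and carries the negative formal charge, while C5 bears a methyl group. In partner B, C1 is the terminal carbon of the triple bond, and C4 carries the chain that ends in the ester group, two methylenes away. Two bonds form, C5-C4 and C7-C1, and nothing is drawn as breaking. In the product the atoms C1, C4, C5, N9 and C7 make up a five-membered ring, with a double bond between C4 and C1 and a single bond between C5 and N9.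

From the structures alone, what should happen? The forecaster reasoned that partner A would be a strongly nucleophilic dipole with no stabilising group on it. It reasoned that the ester group would be too remote to activate partner B. The forecaster expected partner A to donate into the triple bond. The forecaster reasoned that C7 would be the better nucleophile of the two ends because it bears no methyl group. It expected C1 to be the more electrophilic end of the triple bond, a premise that is probably mistaken, since with only an alkyl chain attached that end is usually the internal carbon, C4. From this the forecaster expected C7-C1 to be the shorter of the two forming bonds at the transition state. The forecaster judged that the step would be strongly exergonic. It concluded that the transition state should be early. It reasoned that the association of two molecules would add an entropic penalty to the electronic barrier.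

Now we turn to the calculation. The path runs in one stage. We go to the saddle point and take the forming bonds one at a time. The optimised structure has C5-C4 measuring 2.60 Å at the transition state. The forecast of 2.42 Å for C5-C4 is 0.18 Å shorter than the calculated value. For the other forming bond, the calculation has C7-C1 measuring 2.53 Å. The forecast of 2.22 Å for C7-C1 is 0.31 Å shorter than the calculated value. For scale we set beside these the finished ring, with C5-C4 measuring 1.53 Å at the product end of the path and C7-C1 measuring 1.51 Å.

Next we ask how far the bonding has come. By bond order is meant the Wiberg bond order in the IAO basis, by charge the IAO charge, at B3LYP-D3(BJ)/def2-SVP. The saddle point has a C5-C4 bond order of 0.16 at the transition state and a C7-C1 bond order of 0.20. The bonds of the old skeleton show a C4-C1 bond order of 2.67, a C5-N9 bond order of 1.36 and a C7-N9 bond order of 1.33. C5-C4 has made 15% of its change in bond order, and C7-C1 has made 17% of its change in bond order. C7-C1 and C5-C4 are about equally far along at the transition state. On average the two forming bonds stand at 16% of their change in bond order at the transition state, with a synchronicity of 0.94 at the transition state to go beside it. The blind forecast that the transition state would be early holds: the transition state is early.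

We can also watch the two atoms that meet in one of the new bonds. On C7 the calculation has -0.41 e on C7 at the reactant end of the path beside -0.33 e on C7 at the transition state. C1 carries -0.23 e on C1 at the reactant end of the path beside -0.26 e on C1 at the transition state.

Now the energies. The setting, unless another is named: free energy (low modes after Grimme, 1 M), M06-2X/def2-TZVP//B3LYP-D3(BJ)/def2-SVP, the gas phase, with a barrier measured from the separated molecules. We take the two partners apart at the saddle point and ask what each has paid to get into shape. The electronic distortion energy of partner B at B3LYP-D3(BJ)/def2-SVP in the gas phase, 6.7 kcal/mol, is larger than that of partner A, 3.1 kcal/mol. Once distorted, the two partners meet with an electronic interaction energy of -15.4 kcal/mol between the two distorted partners at the transition state at B3LYP-D3(BJ)/def2-SVP in the gas phase. Over the whole step the calculation has a -67.4 kcal/mol reaction energy between the separate, relaxed molecules of the two sides, in free energy (low modes after Grimme, 1 M) at M06-2X/def2-TZVP//B3LYP-D3(BJ)/def2-SVP in the gas phase.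

Last comes the height of the pass. One set of structures, the saddle point and the minima on both sides as optimised at B3LYP-D3(BJ)/def2-SVP, gives a barrier in free energy (low modes after Grimme, 1 M) above the separated molecules in the gas phase of 8.7 kcal/mol at B3LYP-D3(BJ)/def2-SVP, 17.4 kcal/mol at B3LYP/6-31G(d), 11.2 kcal/mol at PBE0-D3(BJ)/def2-TZVP, 10.5 kcal/mol at ωB97X-D/def2-SVP and 12.6 kcal/mol at M06-2X/def2-TZVP. The blind forecast of 23.0 kcal/mol for the barrier in free energy (low modes after Grimme, 1 M) above the separated molecules at M06-2X/def2-TZVP//B3LYP-D3(BJ)/def2-SVP in the gas phase lies 10.4 kcal/mol over the calculated value.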